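`[H]/N=[CH:1]/[C:4](=[O:7])[NH:2]N`

Of the bonds to be made and broken, N2-C1 forms, and C4-C1 and N2-C4 break, in the reaction `[H]/N=[CH:1]/[C:4](=[O:7])[NH:2]N>>[O+:7]#[C-:4].[H]/N=[CH:1]/[NH:2]N`. The bonds that change in this step: a carbon-nitrogen bond forms, a carbon-carbon bond breaks, a carbon-nitrogen bond breaks and a carbon-oxygen double bond becomes a triple bond; the members of its class, steps that start from one molecule, drawn from a public data set and recomputed here, share this pattern. The class takes in which changing bonds share an atom and leaves out all else in a structure; in size the members go up to 10 non-hydrogen atoms. The reactant `[H]/N=[CH:1]/[C:4](=[O:7])[NH:2]N` is a hydrazide, one open chain of six non-hydrogen atoms. Its imine end is a nitrogen that carries one hydrogen and is double-bonded to C1, and C1 carries one hydrogen of its own. C4 is a carbonyl carbon: it is double-bonded to O7, single-bonded to both C1 and N2, and carries no hydrogen. N2 carries one hydrogen and is single-bonded to a further nitrogen with two hydrogens. C4 is the atom shared by the two bonds that break, and its two neighbours, C1 and N2, are the atoms of the bond that forms. At the saddle point C1, N2 and C4 form a three-membered ring, and O7 lies outside it. In the product `[H]/N=[CH:1]/[NH:2]N`, C1 bears N2 in place of C4, while C4 and O7 stand apart as carbon monoxide, `[C-:4]#[O+:7]`, drawn with a triple bond, a formal negative charge on C4 and a formal positive charge on O7. In this class one molecule passes through the saddle point; its barriers here are measured from the minimum at the reactant end of the path, at B3LYP-D3(BJ)/def2-SVP, gas phase, on that level's own geometries and harmonic frequencies. To the electronic barrier is added the change in zero-point energy, the energy that a molecule's vibrations keep even at absolute zero. In electronic energy the barrier is 86.3 kcal/mol, with zero-point energy 83.3 kcal/mol: this step's correction comes to -3.0 kcal/mol. The class is counted over 61 steps: their median correction is -3.0 kcal/mol, and four in five of them fall between -3.6 kcal/mol and -2.3 kcal/mol; the step told here lies inside that range. With 3.0 kcal/mol taken off, the electronic barrier met the barrier with zero-point energy within 0.7 kcal/mol in at least four of five counted steps; the same serves for a further step of the class. Applied here the rule yields 83.3 kcal/mol, the calculation 83.3 kcal/mol; that leaves 0.0 kcal/mol, which is inside the margin.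

How often such an estimate holds was counted on some computed cases of the class; for further cases it may hold less often.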